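`Clc1ccc(-[c:4]2ccc[c:7]([O:8][CH2:2][CH:3]=[CH2:6])[cH:5]2)cc1`

I start with the drawing. O8 links the ring carbon C7 to an allyl chain of C2, C3 and C6, with C2 as the methylene end on oxygen and C6 as the free alkene end. C5 carries only hydrogen and sits between C7 and C4. C4 bears the chlorophenyl group.

The step as drawn is `Clc1ccc(-[c:4]2ccc[c:7]([O:8][CH2:2][CH:3]=[CH2:6])[cH:5]2)cc1>>Clc1ccc([C:4]2=CC=C[C:7](=[O:8])[C@H:5]2[CH2:6][CH:3]=[CH2:2])cc1`.

As drawn, from left to right, this step is a Claisen-type [3,3]-sigmatropic rearrangement of an allyl vinyl or allyl aryl ether, sulfide or amine.

I count the changes. C5-C6 forms and O8-C2 breaks. C7-O8 rises to a double bond, and so does C2-C3. C3-C6, C5-C7 and C4-C5 each drop to a single bond. In the product C5 is a tetrahedral carbon carrying the allyl chain, and C7 is a carbonyl carbon. The transition state in the calculation is a boat, with six of the seven labelled atoms in its ring.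

The forecaster reasoned that a boat path should cost extra through eclipsing. It expected the allyl group arriving at C5 to press on the neighbouring aryl ring, which should add to that cost. The forecaster reasoned that loss of the aromatic ring should roughly offset the new carbonyl and the trade of a carbon-oxygen bond for a carbon-carbon bond. It expected the contact at C5 to erode some of that gain. It judged the dienone to lie essentially level with the reactant and marginally below it.

Now I need a yardstick: barriers are counted from the reactant at its lowest located minimum; unless something else is named they are given in electronic energy, in the gas phase, at ωB97M-V/def2-TZVP//B3LYP-D3(BJ)/def2-SVP. I go to the calculation for the climb, and it gives a barrier of 44.3 kcal/mol in electronic energy above the reactant at its lowest located minimum at ωB97M-V/def2-TZVP//B3LYP-D3(BJ)/def2-SVP in the gas phase. The blind forecast of 37.0 kcal/mol for the barrier in electronic energy above the reactant at its lowest located minimum at ωB97M-V/def2-TZVP//B3LYP-D3(BJ)/def2-SVP in the gas phase lies 7.3 kcal/mol under the calculated value.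

I keep that saddle point and change only the kind of energy, one correction at a time. The opening move gives a barrier of 42.6 kcal/mol in electronic energy with zero-point energy above the reactant at its lowest located minimum at ωB97M-V/def2-TZVP//B3LYP-D3(BJ)/def2-SVP in the gas phase. Then I have a barrier of 42.4 kcal/mol in enthalpy above the reactant at its lowest located minimum at ωB97M-V/def2-TZVP//B3LYP-D3(BJ)/def2-SVP in the gas phase. After that stands a barrier of 43.2 kcal/mol in free energy (harmonic, 1 atm) above the reactant at its lowest located minimum at ωB97M-V/def2-TZVP//B3LYP-D3(BJ)/def2-SVP in the gas phase.

One more refinement concerns soft vibrations. In the treatment after Grimme, each vibration's entropy lies between that of a harmonic oscillator and that of a free rotor, the softer vibration sitting closer to the rotor, while zero-point energy and enthalpy stay harmonic. That treatment yields a barrier of 42.9 kcal/mol in free energy (low modes after Grimme, 1 atm) above the reactant at its lowest located minimum at ωB97M-V/def2-TZVP//B3LYP-D3(BJ)/def2-SVP in the gas phase. Changing the standard state, I note a barrier of 43.2 kcal/mol in free energy (harmonic, 1 M) above the reactant at its lowest located minimum at ωB97M-V/def2-TZVP//B3LYP-D3(BJ)/def2-SVP in the gas phase. With both changes I note a barrier of 42.9 kcal/mol in free energy (low modes after Grimme, 1 M) above the reactant at its lowest located minimum at ωB97M-V/def2-TZVP//B3LYP-D3(BJ)/def2-SVP in the gas phase.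

Now I hold the geometries fixed and change the level. The barrier in electronic energy above the reactant at its lowest located minimum in the gas phase, always with the saddle point and the minima on both sides as optimised at B3LYP-D3(BJ)/def2-SVP, comes to 37.0 kcal/mol at B3LYP-D3(BJ)/def2-SVP, 35.5 kcal/mol at B3LYP-D3(BJ)/6-31G(d), 43.8 kcal/mol at ωB97X-D/def2-TZVP and 44.3 kcal/mol at ωB97M-V/def2-TZVP. I take the shifts one by one. Going from B3LYP-D3(BJ)/def2-SVP to B3LYP-D3(BJ)/6-31G(d)//B3LYP-D3(BJ)/def2-SVP, in electronic energy in the gas phase, lowers the barrier, counted from the reactant at its lowest located minimum, by 1.5 kcal/mol. Going from B3LYP-D3(BJ)/def2-SVP to ωB97X-D/def2-TZVP//B3LYP-D3(BJ)/def2-SVP, in electronic energy in the gas phase, raises the barrier, counted from the reactant at its lowest located minimum, by 6.8 kcal/mol.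

Solvent comes last, one solvent at a time. Going from the gas phase to a conductor-like polarizable continuum model of acetonitrile at B3LYP-D3(BJ)/def2-SVP, in electronic energy, lowers the barrier, counted from the reactant at its lowest located minimum, by 2.1 kcal/mol; going from the gas phase to the SMD (solvation model based on density) continuum model of acetonitrile at B3LYP-D3(BJ)/def2-SVP, in electronic energy, lowers the barrier, counted from the reactant at its lowest located minimum, by 1.4 kcal/mol. Going from the gas phase to a conductor-like polarizable continuum model of toluene at B3LYP-D3(BJ)/def2-SVP, in electronic energy, lowers the barrier, counted from the reactant at its lowest located minimum, by 1.1 kcal/mol; going from the gas phase to the SMD (solvation model based on density) continuum model of toluene at B3LYP-D3(BJ)/def2-SVP, in electronic energy, moves the barrier, counted from the reactant at its lowest located minimum, by 0.6 kcal/mol, which counts as about the same.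

That leaves the dienone itself. The calculation arrives at a reaction energy in electronic energy between the minima at the two ends of the path at ωB97M-V/def2-TZVP//B3LYP-D3(BJ)/def2-SVP in the gas phase that comes to 9.7 kcal/mol. Beside it stands a reaction energy in electronic energy between the minima at the two ends of the path at B3LYP-D3(BJ)/def2-SVP in the gas phase that comes to 10.1 kcal/mol. I finish with a reaction energy in electronic energy between the separate, relaxed molecules of the two sides at ωB97M-V/def2-TZVP//B3LYP-D3(BJ)/def2-SVP in the gas phase that comes to 8.7 kcal/mol. The blind forecast of -1.0 kcal/mol for the reaction energy in electronic energy between the separate, relaxed molecules of the two sides at ωB97M-V/def2-TZVP//B3LYP-D3(BJ)/def2-SVP in the gas phase lies 9.7 kcal/mol under the calculated value.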